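The 2-fluorophenyl member is drawn as `Fc1ccccc1[C:5]#[N+:7][S-:8].C[C:2](C=O)=[CH2:9]>>C[C@@:2]1(C=O)[S:8][N:7]=[C:5](c2ccccc2F)[CH2:9]1`, and the (methoxycarbonyl)methyl member as `COC(=O)C[C:5]#[N+:7][S-:8].C[C:2](C=O)=[CH2:9]>>COC(=O)C[C:5]1=[N:7][S:8][C@:2](C)(C=O)[CH2:9]1`. One class holds both reactions shown: taken from left to right as drawn, either one is a 1,3-dipolar cycloaddition of a nitrile sulfide to an alkene.

The same alkene stands on the left-hand side of the 2-fluorophenyl member and of the (methoxycarbonyl)methyl member: C2 bears a methyl group and an aldehyde group and is double-bonded to the methylene carbon C9. Its partner in each member is a nitrile sulfide, in which C5 is triply bonded to N7, and N7, with a formal positive charge, is bonded to S8, with a formal negative charge. The right-hand side of each member is a single molecule with no formal charges. Its five-membered ring holds one sulfur atom, one nitrogen atom and three carbon atoms. Two bonds are new on the right-hand side: C5-C9 forms and S8-C2 forms. C9-C2 drops to a single bond, and C5-N7, drawn triple on the left, is drawn double on the right.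

The one group that is changed sits on C5, an atom whose bonds change, on the left-hand side and on the right-hand side alike. In the 2-fluorophenyl member it is a benzene ring joined to C5 through a ring carbon, with the fluorine on the neighbouring ring carbon, three bonds from C5. In the (methoxycarbonyl)methyl member it is a methylene carbon joined to C5 and bearing the ester group, whose carbonyl carbon lies two bonds from C5.

Reactants and products keep the structures optimised at B3LYP-D3(BJ)/def2-SVP, at whichever level their energy is computed; for both members the reaction energy is taken between the separate, relaxed molecules of the two sides, right-hand side less left-hand side; reaction energies are ranked with their signs, the more negative being the lower, and not ranked at 1.0 kcal/mol or less apart; the four reaction energies are electronic energies, computed for the gas phase. At B3LYP/def2-SVP the reaction energy of the 2-fluorophenyl member is -32.2 kcal/mol and that of the (methoxycarbonyl)methyl member -35.0 kcal/mol; the difference comes to 2.8 kcal/mol, and the lower value belongs to the (methoxycarbonyl)methyl member. The 2-fluorophenyl member's reaction energy at B3LYP-D3(BJ)/def2-SVP amounts to -41.7 kcal/mol, the (methoxycarbonyl)methyl member's to -45.6 kcal/mol; the two differ by 3.9 kcal/mol, with the (methoxycarbonyl)methyl member the lower. The difference, the (methoxycarbonyl)methyl member's reaction energy less the 2-fluorophenyl member's, is itself a reaction energy: that of a formal exchange, the (methoxycarbonyl)methyl member's reaction run forwards and the 2-fluorophenyl member's run backwards. The 2-fluorophenyl member's reaction energy shifts by -9.5 kcal/mol between B3LYP/def2-SVP and B3LYP-D3(BJ)/def2-SVP; the (methoxycarbonyl)methyl member's shifts by -10.6 kcal/mol: the difference goes from -2.8 kcal/mol to -3.9 kcal/mol, a change of 1.1 kcal/mol. For 1,143 counted pairs from 638 reactions of the class, a reaction energy shifts by 10.1 kcal/mol in the median, a difference by 0.8 kcal/mol (sizes only); eight in ten differences change by 1.9 kcal/mol at most; a lower member can be named at B3LYP/def2-SVP in 887 pairs: at B3LYP-D3(BJ)/def2-SVP the same member is lower in 799, the other in 6, and the call is too close in 82; this pair is one of the pairs counted for the class. If a pair is a new one of this class, carry the difference at B3LYP/def2-SVP over unchanged; eight times out of ten the difference at B3LYP-D3(BJ)/def2-SVP lies within 1.9 kcal/mol of that; of the 887 ranked pairs the ranking survives in 799; single reaction energies are shifted at least twice as much, 10.1 kcal/mol against 0.8 kcal/mol in the median; what is measured is the change of level, not the error of either level. Carried over unchanged, this pair's difference would be off by 1.1 kcal/mol, within the 1.9 kcal/mol allowed; at B3LYP/def2-SVP as at B3LYP-D3(BJ)/def2-SVP, the lower reaction energy belongs to the (methoxycarbonyl)methyl member.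

How often such an estimate holds was counted on some computed cases of the class; for further cases it may hold less often.

With the geometries unchanged, a better level, ωB97M-V/def2-TZVP, gives reaction energies of -49.7 kcal/mol for the 2-fluorophenyl member and -52.3 kcal/mol for the (methoxycarbonyl)methyl member.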